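`CC(C)(C)[C@@H:2]1[CH2:1][N:5](C)[C:6]1=O`

The bonds at stake are C2-C6 and C1-N5, which break, and C2-C1 and N5-C6, which each rise to a double bond, as the labelled reaction shows: `CC(C)(C)[C@@H:2]1[CH2:1][N:5](C)[C:6]1=O>>C[N:5]=[C:6]=O.CC(C)(C)[CH:2]=[CH2:1]`. The reactant, `CC(C)(C)[C@@H:2]1[CH2:1][N:5](C)[C:6]1=O`, is a four-membered lactam. Its ring runs from C1 through C2 and C6 to N5 and back to C1. N5 is the amide nitrogen and carries a methyl group outside the ring. C6 is the carbonyl carbon, with its oxygen doubly bonded outside the ring. C2 carries a tert-butyl group and one hydrogen and is the only stereocentre, and C1 is a methylene group between C2 and N5.

Read round the ring, C2-C6 and C1-N5 share no atom: they are opposite sides of it, and C2-C1 and N5-C6 are the other two sides. Cutting the two opposite sides leaves two fragments of two ring atoms each, so one molecule gives two. The fragment with C1 and C2 keeps the tert-butyl group on C2, and C2-C1 rises to a double bond: this is the alkene `CC(C)(C)[CH:2]=[CH2:1]`. The fragment with N5 and C6 keeps the methyl group on N5 and the oxygen on C6, and N5-C6 rises to a double bond: this is methyl isocyanate, `C[N:5]=[C:6]=O`. C6 ends up with two double bonds, one to N5 and one to oxygen. In the alkene C2 is a doubly bonded carbon and no stereocentre. The drawn bonds balance: two single bonds break and two double bonds appear on pairs of atoms that were already joined, so no new pair of atoms becomes bonded. The methyl group, the tert-butyl group and the oxygen each stay on the same atom as drawn. What remains to ask is how high the saddle point stands between `CN1C[C@@H](C(C)(C)C)C1=O` and the pair `CN=C=O` and `C=CC(C)(C)C`.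

No structure was relaxed in a solvent: each number there rests on single points at the gas-phase geometries and is set against the gas phase; energies are electronic, at B3LYP-D3(BJ)/def2-SVP, the barrier counted from the minimum at the reactant end of the path; 0.5 kcal/mol or less counts as about the same. For this cleavage the calculation gives a barrier of 59.6 kcal/mol in the gas phase. Acetonitrile lowers the barrier by 0.6 kcal/mol in the conductor-like model and lowers it by 0.6 kcal/mol in SMD. Toluene lowers the barrier by 0.3 kcal/mol in the conductor-like model and raises it by 0.2 kcal/mol in SMD: both count as about the same as in the gas phase. Between the two solvents in the conductor-like model the barrier differs by 0.3 kcal/mol, which counts as about the same. Charges are IAO charges. The labelled atoms as drawn are the methylene carbon C1, the ring carbon C2 that bears the tert-butyl group, the ring nitrogen N5 and the carbonyl carbon C6; at them C2-C6 and C1-N5 break, and C2-C1 and N5-C6 each rise to a double bond. At the transition state the labelled atoms bear 0.20 e more charge, signs aside, than at the reactant end of the path. In every 100 steps computed alike whose labelled atoms bear over 0.10 e more charge, signs aside, at the transition state, acetonitrile in the conductor-like model lowers the barrier in 64, raises it in 16 and leaves it about the same in 20: this step belongs to the 64 with the lower barrier; in SMD acetonitrile lowers this step's barrier.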